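`CC[C@@:8]1(C2CC2)[CH2:9][C:7](=O)[O:6]1>>CC[C:8](C1CC1)=[CH2:9].O=[C:7]=[O:6]`

`CC[C@@:8]1(c2ccc(C(C)=O)cc2)[CH2:9][C:7](=O)[O:6]1>>CC[C:8](c1ccc(C(C)=O)cc1)=[CH2:9].O=[C:7]=[O:6]`

The pair shown is made of two reactions of a single class: each time, from left to right as drawn, a loss of carbon dioxide from a beta-lactone ([2+2] cycloreversion to an alkene).

The single change between the two structures is the group on C8: the cyclopropyl member carries a cyclopropyl group there, the 4-acetylphenyl member a 4-acetylphenyl group. In each member the left-hand side is one molecule, a beta-lactone built on a four-membered ring. Around that ring the atoms run C8, C9, C7 and O6, and C7 also bears a carbonyl oxygen. The right-hand side of each reaction holds two molecules, an alkene and carbon dioxide. For both members the account of the bonds is the same. The ring bond C9-C7 is lost, and the ring bond C8-O6 is lost. C9-C8 rises to a double bond, that of the alkene, with C9 as its methylene end. O6-C7 rises to a double bond, and C7 with its two oxygen atoms is the carbon dioxide. Both of these pairs of atoms are bonded on the left-hand side as well. The changed group stands on C8 on each side: on the left-hand side on a ring atom, on the right-hand side on an alkene carbon. It therefore sits directly on an atom whose bonds change, in both members. The cyclopropyl member's group is joined to C8 through one of its ring carbons. In the 4-acetylphenyl member, C8 is bonded to a carbon of the benzene ring, and the acetyl group stands para to that carbon, off the atoms whose bonds change.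

Reactants and products keep the structures optimised at B3LYP-D3(BJ)/def2-SVP, where their harmonic frequencies are computed as well; a difference of 1.0 kcal/mol or less is too close to call; above that, the lower reaction energy is the more negative or less positive one; neither the level nor the medium changes: each number is a reaction energy at B3LYP-D3(BJ)/def2-SVP in the gas phase; one definition serves both members: right-hand side less left-hand side, taken between the separate, relaxed molecules of the two sides; in the free energies the temperature is 298.15 K and each molecule is an ideal gas at 1 atm; where one molecule becomes two, vibration is traded for the free motion of a further molecule, and the entropy so gained puts the reaction energy in free energy below the electronic one.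

Taken in electronic energy, the reaction energy is -4.7 kcal/mol in the cyclopropyl member's case and -7.5 kcal/mol in the 4-acetylphenyl member's: the 4-acetylphenyl member is lower in reaction energy by 2.8 kcal/mol.

The reaction energies in free energy are -18.8 kcal/mol (the cyclopropyl member) and -20.8 kcal/mol (the 4-acetylphenyl member): the 4-acetylphenyl member is lower in reaction energy by 2.0 kcal/mol.

The difference, the 4-acetylphenyl member's reaction energy less the cyclopropyl member's, is what a formal exchange would cost or give: the 4-acetylphenyl member's reaction forwards together with the cyclopropyl member's backwards.

The shifts from electronic energy to free energy are -14.1 kcal/mol (the cyclopropyl member) and -13.3 kcal/mol (the 4-acetylphenyl member); that takes the difference from -2.8 kcal/mol to -2.0 kcal/mol: a change of 0.8 kcal/mol.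

For this class the count runs over 196 pairs, which draw on 106 reactions: 0.4 kcal/mol is the median size of a difference's change, 13.7 kcal/mol that of a reaction energy's shift; in eight pairs out of ten the change is 0.7 kcal/mol or less; a lower member is named in electronic energy in 140 pairs; in free energy that member stays lower in 133, gives way in none, and the call is too close in 7; this pair was itself counted for the class.

Given a further pair from this class, the difference in electronic energy serves as the estimate in free energy, to within 0.7 kcal/mol eight times out of ten; the lower member stays the lower in 133 of 140 pairs that can be ranked; one reaction energy alone shifts by 13.7 kcal/mol in the median, at least double the 0.4 kcal/mol of a difference; the accuracy of the harmonic treatment is not what these counts test.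

Carried over unchanged, this pair's difference would be off by 0.8 kcal/mol, outside the 0.7 kcal/mol allowed; the ranking is the same both times: the 4-acetylphenyl member lies lower in electronic energy and in free energy.

How often such an estimate holds was counted on some computed cases of the class; for further cases it may hold less often.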